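`Br[C:3]#[N+:9][O-:2].CS(=O)(=O)[C:5](C)=[CH2:4]`

Question: which groups stand at the reacting atoms of this step, and which bonds change between them?

Bromine stands on C3, a methyl group and a methylsulfonyl group stand on C5, and C4 is a methylene end in the reaction `Br[C:3]#[N+:9][O-:2].CS(=O)(=O)[C:5](C)=[CH2:4]>>CS(=O)(=O)[C@@:5]1(C)[C:3](Br)=[N:9][O:2][CH2:4]1`. The step drawn here, read from left to right, is a 1,3-dipolar cycloaddition of a nitrile oxide to an alkene.

In the nitrile oxide `[O-:2][N+:9]#[C:3]Br`, C3 is triple-bonded to N9, N9 carries the formal positive charge, and O2, bonded to N9, carries the formal negative charge. The alkene `[CH2:4]=[C:5](C)S(C)(=O)=O` has its double bond between C5 and C4. Two bonds form: C3-C5 joins the bromine-bearing carbon to the carbon with the two substituents, and O2-C4 joins the oxygen to the methylene end. C3-N9 drops to a double bond, and C5-C4 drops to a single bond. The product `C[C@@:5]1(S(C)(=O)=O)[CH2:4][O:2][N:9]=[C:3]1Br` is a five-membered ring with the atoms C5, C3, N9, O2 and C4 in that order, and C5 is drawn as a stereocentre of one configuration.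

Barriers are told in electronic energy, at B3LYP-D3(BJ)/def2-SVP; barriers are heights above the separated molecules; the structures are the gas-phase ones throughout, and a solvent model is laid on them in single-point calculations. In the gas phase this step's barrier is 3.6 kcal/mol; in a conductor-like polarizable continuum model of acetonitrile it is 5.9 kcal/mol, a shift of +2.3 kcal/mol with the change of medium. With 1,540 steps of this class counted, the shift of the barrier has +1.6 kcal/mol as its median and +0.8 kcal/mol to +3.0 kcal/mol as the span of eight in ten; this step, itself counted, lies within that span. For a further step that belongs to this class, add 1.6 kcal/mol to the value in the gas phase, and the result estimates that step's barrier in the conductor-like model of acetonitrile, in most cases within 1.4 kcal/mol, the farthest that the span runs from its median; the margin is on the shift alone, not on how true the continuum model is; at 1.4 kcal/mol the margin is over half of the median's 1.6 kcal/mol: the rule says which way the barrier shifts rather than how far. This step's barrier by the rule is 3.6 kcal/mol plus 1.6 kcal/mol, which is 5.2 kcal/mol; the barrier computed in the conductor-like model of acetonitrile is 5.9 kcal/mol; the gap, 0.7 kcal/mol, lies inside the margin; with nothing added the gap would be 2.3 kcal/mol.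

How often such an estimate holds was counted on some computed cases of the class; for further cases it may hold less often.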